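The reaction as drawn is `CC(=O)[C:1]#[N+:4][O-:7].CN(c1ccccc1)[C:5]#[N:8]>>CC(=O)[c:1]1[n:4][o:7][c:5](N(C)c2ccccc2)[n:8]1`. In `CC(=O)[C:1]#[N+:4][O-:7]` an acetyl group sits on C1, C1 is triple-bonded to N4, and N4 carries a formal positive charge and holds O7, which carries a formal negative charge. In `CN([C:5]#[N:8])c1ccccc1` the carbon C5 bears an amino nitrogen with a methyl group and a phenyl group on it, and C5 is triple-bonded to the terminal nitrogen N8. Two bonds form, C1-N8 and O7-C5, and they close a five-membered ring made up of C1, N4, O7, C5 and N8, with the acetyl group on C1 and the amino nitrogen on C5.

The step drawn here, read from left to right, is a 1,3-dipolar cycloaddition of a nitrile oxide to a cyano group.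

How high is the saddle point on the way to this ring? Is that height one number, or does it depend on the kind of energy quoted? Which way does each further term move it?

The setting, unless another is named: electronic energy, ωB97M-V/def2-TZVP//B3LYP-D3(BJ)/def2-SVP, the gas phase, with a barrier measured from the separated molecules. For the approach of the two molecules, the calculation finds an 11.2 kcal/mol barrier at ωB97M-V/def2-TZVP//B3LYP-D3(BJ)/def2-SVP in the gas phase, in electronic energy, above the separated molecules.

Zero-point energy is the vibrational energy that a molecule retains even at absolute zero. Once this term is included, the step shows an 11.9 kcal/mol barrier at ωB97M-V/def2-TZVP//B3LYP-D3(BJ)/def2-SVP in the gas phase, in electronic energy with zero-point energy, above the separated molecules. Stated as a shift, going from electronic energy to electronic energy with zero-point energy at B3LYP-D3(BJ)/def2-SVP in the gas phase moves the barrier, counted from the separated molecules, by 0.7 kcal/mol: the two values count as about the same. Enthalpy is the next kind, and the saddle point stands at an 11.5 kcal/mol barrier at ωB97M-V/def2-TZVP//B3LYP-D3(BJ)/def2-SVP in the gas phase, in enthalpy, above the separated molecules.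

Free energy comes next, and here going from electronic energy to free energy (harmonic, 1 atm) at B3LYP-D3(BJ)/def2-SVP in the gas phase raises the barrier, counted from the separated molecules, by 13.5 kcal/mol. The step then has a 24.7 kcal/mol barrier at ωB97M-V/def2-TZVP//B3LYP-D3(BJ)/def2-SVP in the gas phase, in free energy (harmonic, 1 atm), above the separated molecules. The treatment of the low modes is the next choice, and it gives a 25.7 kcal/mol barrier at ωB97M-V/def2-TZVP//B3LYP-D3(BJ)/def2-SVP in the gas phase, in free energy (low modes after Grimme, 1 atm), above the separated molecules. As a shift, going from electronic energy to free energy (low modes after Grimme, 1 atm) at B3LYP-D3(BJ)/def2-SVP in the gas phase raises the barrier, counted from the separated molecules, by 14.5 kcal/mol.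

The standard state remains to be changed. The harmonic treatment then gives a 22.8 kcal/mol barrier at ωB97M-V/def2-TZVP//B3LYP-D3(BJ)/def2-SVP in the gas phase, in free energy (harmonic, 1 M), above the separated molecules. The low-mode treatment gives a 23.8 kcal/mol barrier at ωB97M-V/def2-TZVP//B3LYP-D3(BJ)/def2-SVP in the gas phase, in free energy (low modes after Grimme, 1 M), above the separated molecules.

The path ends at the ring. The step has a reaction energy of -49.4 kcal/mol at B3LYP-D3(BJ)/def2-SVP in the gas phase, in electronic energy, between the minima at the two ends of the path. The calculation also gives a reaction energy of -56.3 kcal/mol at ωB97M-V/def2-TZVP//B3LYP-D3(BJ)/def2-SVP in the gas phase, in electronic energy, between the minima at the two ends of the path.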